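Let us start at the whiteboard with `C[C@]1(C(F)(F)F)C[C@@H:6]2[CH:3]=[N:8][C@@:4]1(C)[N:5]=[N:7]2`. No bond has to be made between atoms that were apart, and two have to be broken: C4-N5 and N7-C6. The rest is a matter of bond order: N5-N7 rises to a triple bond, C4-N8 rises to a double bond, C6-C3 rises to a double bond, and C3-N8 drops to a single bond.

Let us read the drawing again. C4 and C6 are the bridgeheads, joined by three bridges of two atoms each: N5 and N7; N8 and C3; and a methylene plus the carbon that bears the methyl and trifluoromethyl groups. Take N5 and N7 out as `N#N`, and what remains is `C[C:4]1=[N:8][CH:3]=[CH:6]C[C@]1(C)C(F)(F)F`, a six-membered ring that holds C3, N8, C4 and C6.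

We take the saddle point of this step and the minima on both sides as optimised at B3LYP-D3(BJ)/def2-SVP. Every other level on our board is a single point on those structures. So three questions stand open. How high is the barrier to losing dinitrogen? How much energy separates the two sides? And how far do these numbers differ from level to level?

We need a convention for the answers: energies are given in electronic energy at B3LYP-D3(BJ)/def2-SVP in the gas phase, unless something else is named, and a barrier is counted from the reactant at its lowest located minimum. Starting where the structures were found, the calculation gives a barrier in electronic energy above the reactant at its lowest located minimum at B3LYP-D3(BJ)/def2-SVP in the gas phase that comes to 6.4 kcal/mol. The whole step comes out with a reaction energy in electronic energy between the separate, relaxed molecules of the two sides at B3LYP-D3(BJ)/def2-SVP in the gas phase that comes to -34.5 kcal/mol.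

Next on the board goes the first of the other levels. What does it make of this saddle point? A single point on those geometries returns a barrier in electronic energy above the reactant at its lowest located minimum at B3LYP/6-31G(d)//B3LYP-D3(BJ)/def2-SVP in the gas phase that comes to 5.9 kcal/mol. For the whole step we write down a reaction energy in electronic energy between the separate, relaxed molecules of the two sides at B3LYP/6-31G(d)//B3LYP-D3(BJ)/def2-SVP in the gas phase that comes to -38.4 kcal/mol. Set against B3LYP-D3(BJ)/def2-SVP, B3LYP/6-31G(d)//B3LYP-D3(BJ)/def2-SVP moves the barrier, counted from the reactant at its lowest located minimum, by 0.5 kcal/mol, which counts as about the same, both in electronic energy in the gas phase.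

Now we turn to the next column. Here we have a barrier in electronic energy above the reactant at its lowest located minimum at M06-2X/6-311+G(d,p)//B3LYP-D3(BJ)/def2-SVP in the gas phase that comes to 8.3 kcal/mol. The step as a whole carries a reaction energy in electronic energy between the separate, relaxed molecules of the two sides at M06-2X/6-311+G(d,p)//B3LYP-D3(BJ)/def2-SVP in the gas phase that comes to -37.8 kcal/mol. Set against B3LYP-D3(BJ)/def2-SVP, M06-2X/6-311+G(d,p)//B3LYP-D3(BJ)/def2-SVP raises the barrier, counted from the reactant at its lowest located minimum, by 1.9 kcal/mol, both in electronic energy in the gas phase.

Two columns remain, and we take the first of them. On the same geometries we get a barrier in electronic energy above the reactant at its lowest located minimum at ωB97X-D/def2-SVP//B3LYP-D3(BJ)/def2-SVP in the gas phase that comes to 11.0 kcal/mol. Beside that entry we put a reaction energy in electronic energy between the separate, relaxed molecules of the two sides at ωB97X-D/def2-SVP//B3LYP-D3(BJ)/def2-SVP in the gas phase that comes to -32.8 kcal/mol. Set against B3LYP-D3(BJ)/def2-SVP, ωB97X-D/def2-SVP//B3LYP-D3(BJ)/def2-SVP raises the barrier, counted from the reactant at its lowest located minimum, by 4.6 kcal/mol, both in electronic energy in the gas phase.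

That leaves the last column on our board. We read off a barrier in electronic energy above the reactant at its lowest located minimum at ωB97M-V/def2-TZVP//B3LYP-D3(BJ)/def2-SVP in the gas phase that comes to 9.6 kcal/mol. Underneath it goes a reaction energy in electronic energy between the separate, relaxed molecules of the two sides at ωB97M-V/def2-TZVP//B3LYP-D3(BJ)/def2-SVP in the gas phase that comes to -37.3 kcal/mol. Set against B3LYP-D3(BJ)/def2-SVP, ωB97M-V/def2-TZVP//B3LYP-D3(BJ)/def2-SVP raises the barrier, counted from the reactant at its lowest located minimum, by 3.2 kcal/mol, both in electronic energy in the gas phase.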